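`CC(=O)[N-:3][N+:2](C)=[CH2:6].C1CC1[CH:5]=[CH2:8]`

Read off the structures as drawn, an acetyl group sits on N3, a methyl group on N2 and a cyclopropyl group on C5 in the step `CC(=O)[N-:3][N+:2](C)=[CH2:6].C1CC1[CH:5]=[CH2:8]>>CC(=O)[N:3]1[N:2](C)[CH2:6][CH2:8][C@@H:5]1C1CC1`. The step drawn here, read from left to right, is a 1,3-dipolar cycloaddition of an azomethine imine to an alkene. The azomethine imine is an open chain of three atoms, N3, N2 and C6. N3 carries the formal negative charge and is bonded to the carbonyl carbon of the acetyl group. N2 carries the formal positive charge, bears the methyl group and is joined by a double bond to C6, a methylene end with two hydrogens. The alkene has one substituent: C8 is its methylene end, and C5, the other alkene carbon, bears one hydrogen and the cyclopropyl group, whose three-membered ring is attached through one of its carbons. Two bonds form in this step: C6-C8 joins the two methylene ends, and N3-C5 joins the acetyl-bearing nitrogen to the substituted alkene carbon. C6-N2 drops to a single bond, and C8-C5 drops to a single bond. The transition state of the step has the exo shape. The product is a neutral molecule with a new five-membered ring, made up of the two adjacent nitrogens and three carbons. In that ring, N3 bears the acetyl group, N2 bears the methyl group, and C6 and C8 are methylene carbons. C5 is now a stereocentre, bearing one hydrogen and the intact cyclopropyl group. Gas phase, electronic energies, barriers from the separated molecules; the geometries come from B3LYP-D3(BJ)/def2-SVP. 10.7 kcal/mol at M06-2X/def2-TZVP, 10.4 kcal/mol at ωB97M-V/def2-TZVP: this step's barrier moves by -0.3 kcal/mol between the two. The class's own record, 95 steps computed alike: a median move of -0.2 kcal/mol, eight of ten from -0.7 kcal/mol to +0.1 kcal/mol: this step lies inside that span. Between M06-2X/def2-TZVP and ωB97M-V/def2-TZVP the class's median move is small, -0.2 kcal/mol: on a next step of this class computed alike it is the allowance that counts: 0.5 kcal/mol around the barrier at M06-2X/def2-TZVP with the median added, as in eight of ten or more of these steps. For this step the sum is 10.5 kcal/mol and the barrier at ωB97M-V/def2-TZVP 10.4 kcal/mol: 0.1 kcal/mol apart, within the allowance; with nothing added the two barriers lie 0.3 kcal/mol apart; this step is itself among the 95 steps counted.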